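`CC/[N:6]=[CH:4]/[O:9][C:3](C)=O`

Bonds to be made and broken, by label: N6-C3 and O9-C3, in `CC/[N:6]=[CH:4]/[O:9][C:3](C)=O>>CC[N:6]([CH:4]=[O:9])[C:3](C)=O`. As drawn, from left to right, this step is a Mumm rearrangement.

Left side: an open chain. N6 carries an ethyl group and is double-bonded to C4. C4 is a carbon with one hydrogen, and its other neighbour is O9. O9 is singly bonded to C3, the carbonyl carbon of an acetyl group, which also bears a methyl group and its own carbonyl oxygen. Right side: an imide, also an open chain. N6 has three single bonds, to the ethyl group, to C3 and to C4, and both C3 and C4 are carbonyl carbons. C4 is a formyl carbon with O9 as its oxygen, and C3 is still the acetyl carbon. N6-C3 is the new bond and O9-C3 is gone: the acetyl carbon C3 passes from O9 to N6. C4-O9 rises to a double bond. C4-N6 drops to a single bond.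

Electronic energies in the gas phase are used throughout; the two levels differ in how the energy is computed, not in the structures: the geometries are those of B3LYP-D3(BJ)/def2-SVP; each reaction energy is taken between the reactant and the product, each at its lowest located minimum. The reaction energy of this step is -18.9 kcal/mol at B3LYP-D3(BJ)/def2-SVP, -17.2 kcal/mol at B3LYP-D3(BJ)/def2-TZVP; that is a shift of +1.7 kcal/mol. For this class (155 counted steps), the median shift is +2.1 kcal/mol, with eight of ten between +1.2 kcal/mol and +2.9 kcal/mol; this step, one of those counted, lies inside that span. Given a further step of the class, add 2.1 kcal/mol to its reaction energy at B3LYP-D3(BJ)/def2-SVP to estimate the one at B3LYP-D3(BJ)/def2-TZVP, allowing 0.9 kcal/mol, that span's farthest reach from its median; such a margin covers the move from one level to the other and says nothing of the error left at the second. Worked on this step, -18.9 kcal/mol plus 2.1 kcal/mol makes -16.8 kcal/mol, against -17.2 kcal/mol at B3LYP-D3(BJ)/def2-TZVP, a gap of 0.4 kcal/mol, inside the margin; if the 2.1 kcal/mol is left out, the gap comes to 1.7 kcal/mol.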